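Which bonds have to be made and which broken in `C=C[C:1]#[N+:7][O-:5].O=C1CC[CH:3]=[C:9]1Br>>C=C[C:1]1=[N:7][O:5][C@H:3]2CCC(=O)[C@@:9]12Br`? Two bonds have to be made, C1-C9 and O5-C3, and each joins one molecule to the other.

As drawn, from left to right, this step is a 1,3-dipolar cycloaddition of a nitrile oxide to an alkene.

What has to be broken? As drawn, neither molecule loses an atom and no bond is lost outright. C1-N7 is a triple bond in the reactant and a double bond in the product, and C9-C3 drops to a single bond. N7-O5 is drawn as a single bond on both sides.

What are the two molecules? `C=C[C:1]#[N+:7][O-:5]` is an open chain. C1 bears a vinyl group and is joined to N7, which carries a formal positive charge, and O5 at the end of the chain carries a formal negative charge. `O=C1CC[CH:3]=[C:9]1Br` is a cyclopentenone, a ring of five carbon atoms with a ketone group. Its double bond is C9-C3.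

What sits at the reacting atoms of the ring? C9 bears the bromine and is joined to the carbonyl carbon. C3 bears a hydrogen and is joined to a methylene group of the ring.

Which end of the chain meets which ring atom? C1 meets the bromine-bearing C9, and O5 meets the hydrogen-bearing C3.

What is new in the product? A new ring runs through C1, N7, O5, C3 and C9 and shares the C3-C9 bond with the carbocycle. C1 keeps its vinyl group, N7 and O5 carry no formal charge, and C9 now bears bromine and three carbon neighbours. C3 bears oxygen, and both C3 and C9 are drawn as stereocentres.

Counted from the separated molecules; in this class two molecules meet at the saddle point; all at B3LYP-D3(BJ)/def2-SVP in the gas phase, the geometries and harmonic frequencies too.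

Vibrations keep half a quantum each even at absolute zero: the zero-point energy; its change on the way to the saddle point goes into the barrier.

This reaction's barrier: 6.9 kcal/mol in electronic energy, 7.9 kcal/mol with zero-point energy; the correction is +1.0 kcal/mol.

Over 1,460 counted reactions of the class: a median of +0.8 kcal/mol, +0.2 kcal/mol to +1.2 kcal/mol for four in five.

For a further reaction of the class: its electronic barrier plus 0.8 kcal/mol, margin 0.6 kcal/mol: enough in at least four of five counted reactions.

Here: 7.7 kcal/mol by the sum, 7.9 kcal/mol by the calculation: 0.2 kcal/mol apart, inside the margin.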